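The task is to follow `O=C1CC[N+:7](=[CH2:2])[N-:8]1.c1coc([C:4]#[CH:9])c1>>O=C1CC[N:7]2[CH2:2][C:4](c3ccco3)=[CH:9][N:8]12` along its path and to state where its transition state lies and how high its barrier stands.

In `[CH2:2]=[N+:7]1CCC(=O)[N-:8]1` the methylene carbon C2 sits on the positively charged N7, and N7 is bonded to the negatively charged N8, which has the ring carbonyl group as its neighbour. The ring of this reactant is five-membered. Two ring methylene groups lead from N7 to the carbonyl carbon. In `[CH:9]#[C:4]c1ccco1` the furan ring sits on C4, bonded through the ring carbon next to the ring oxygen, and C9 is the terminal alkyne carbon with its hydrogen. As drawn, from left to right, this step is a 1,3-dipolar cycloaddition of an azomethine imine to an alkyne.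

The drawn structures name the changes. Two bonds form, C2-C4 and N8-C9. C2-N7 drops to a single bond. C4-C9 is a triple bond in the alkyne and a double bond in `O=C1CC[N:7]2[CH2:2][C:4](c3ccco3)=[CH:9][N:8]12`. In that structure C2 keeps both of its hydrogens, C9 keeps its hydrogen, the furan ring stays on C4, and the formal charges on N7 and N8 are gone.

The numbers that come next rest on two conventions. The level is B3LYP-D3(BJ)/def2-SVP in the gas phase, the energies are given in electronic energy and a barrier is counted from the complex of the two partners, unless something else is named. The bond orders are of Wiberg's kind, in the IAO basis. The path runs in one stage.

At the reactant end of the stretch, the atoms to watch are C2 and C4 on one side and N8 and C9 on the other. At 1% of the stretch of the path in which the bonds change, the electronic energy at B3LYP-D3(BJ)/def2-SVP in the gas phase is 6.2 kcal/mol above the complex of the two partners, with C2-C4 at 2.79 Å (bond order 0.05), N8-C9 at 2.53 Å (0.07).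

Where does the transition state lie? The transition state comes at 40% of the stretch of the path in which the bonds change.

What do C2-C4 and N8-C9 look like at that point? At 40% of the stretch of the path in which the bonds change, the electronic energy at B3LYP-D3(BJ)/def2-SVP in the gas phase is 12.5 kcal/mol above the complex of the two partners, with C2-C4 at 2.28 Å (bond order 0.29), N8-C9 at 2.17 Å (0.30).

How high is the barrier there? The calculation gives a barrier that comes to 12.5 kcal/mol above the complex of the two partners, in electronic energy at B3LYP-D3(BJ)/def2-SVP in the gas phase. Beside it stands a barrier that comes to 14.6 kcal/mol above the complex of the two partners, in electronic energy at ωB97M-V/def2-TZVP//B3LYP-D3(BJ)/def2-SVP in the gas phase.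

Is this transition state early or late? Early or late is judged here by the bond orders: on average the two forming bonds have come 28% of their way at the transition state (early under 40%, late over 60%), which makes it early; the place on the way, in per cent of the stretch, is a second measure.

C2-C4 and N8-C9 are read again where the stretch ends. At 100% of the stretch of the path in which the bonds change, the electronic energy at B3LYP-D3(BJ)/def2-SVP in the gas phase is 37.6 kcal/mol below the complex of the two partners, with C2-C4 at 1.56 Å (bond order 0.97), N8-C9 at 1.47 Å (1.04). The path goes on beyond the point at 100% of that stretch: the energy there is still 16.5 kcal/mol above the minimum at the product end of the path. The step has a -54.1 kcal/mol reaction energy between the minima at the two ends of the path, in electronic energy at B3LYP-D3(BJ)/def2-SVP in the gas phase.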